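The acetyl member: `CC(=O)[CH:3]=[N+:4]=[N-:1].C1COC([C:6]#[N:2])O1>>CC(=O)[C@H:3]1[N:4]=[N:1][N:2]=[C:6]1C1OCCO1`. The hydrogen member: `[CH2:3]=[N+:4]=[N-:1].C1COC([C:6]#[N:2])O1>>C1COC([C:6]2=[N:2][N:1]=[N:4][CH2:3]2)O1`. One class holds both reactions shown: taken from left to right as drawn, either one is a 1,3-dipolar cycloaddition of a diazo compound to a cyano group.

The acetyl member and the hydrogen member start from the same cyano partner, `C1COC([C:6]#[N:2])O1`, whose cyano group, C6-N2, is attached to a five-membered ring holding two oxygens. The other partner on the left-hand side is a diazo compound: `CC(=O)[CH:3]=[N+:4]=[N-:1]` in the acetyl member, `[CH2:3]=[N+:4]=[N-:1]` in the hydrogen member. Its chain C3, N4, N1 carries a formal plus charge on N4 and a formal minus charge on N1. The right-hand side of each reaction is one molecule, `CC(=O)[C@H:3]1[N:4]=[N:1][N:2]=[C:6]1C1OCCO1` for the acetyl member and `C1COC([C:6]2=[N:2][N:1]=[N:4][CH2:3]2)O1` for the hydrogen member, with a new five-membered ring of C3, N4, N1, N2 and C6 and the formal charges gone. Two new single bonds close that ring: C3-C6 and N1-N2. None of the left-hand bonds between these atoms is gone outright. C3-N4 drops to a single bond, and C6-N2, drawn triple on the left-hand side, is drawn double on the right-hand side. The one group changed sits directly on C3, an atom whose bonds change: an acetyl group in the acetyl member, a hydrogen in the hydrogen member. It stays on C3 on the right-hand side, where C3 is a ring carbon bonded to N4 and C6.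

The reaction energies compared come from the single level B3LYP-D3(BJ)/def2-SVP, for the gas phase; either member's reaction energy is a difference between the separate, relaxed molecules of the two sides: right-hand side less left-hand side; lower means further towards the negative; at 1.0 kcal/mol or less apart, two reaction energies are too close to call; structures are not part of the comparison: reactants and products are those of B3LYP-D3(BJ)/def2-SVP, and so are the harmonic frequencies; in the zero-point-corrected energy each molecule's electronic energy is raised by the zero-point energy of its harmonic vibrations. For the reaction energy in electronic energy the calculation returns -10.7 kcal/mol for the acetyl member and -14.7 kcal/mol for the hydrogen member; the hydrogen member's reaction energy is the lower of the two, by 4.0 kcal/mol. In the zero-point-corrected energy, -7.1 kcal/mol is computed as the reaction energy of the acetyl member, -10.1 kcal/mol as that of the hydrogen member, so that the hydrogen member lies 3.0 kcal/mol lower. The difference, the hydrogen member's reaction energy less the acetyl member's, is what a formal exchange would cost or give: the hydrogen member's reaction forwards together with the acetyl member's backwards. On going from electronic energy to the zero-point-corrected energy the reaction energy of the acetyl member shifts by +3.6 kcal/mol, the one of the hydrogen member by +4.6 kcal/mol; the difference was -4.0 kcal/mol and becomes -3.0 kcal/mol: a change of 1.0 kcal/mol. For this class the count runs over 50 pairs, which draw on 40 reactions: a reaction energy shifts by 4.2 kcal/mol in the median, a difference by 0.2 kcal/mol (sizes only); eight in ten differences change by 0.8 kcal/mol at most; ranking is possible in electronic energy for 41 pairs: in the zero-point-corrected energy the ranking comes out the same in 38, opposite in none, too close to call in 3; this pair was itself counted for the class. For a pair of the class that was not counted, the difference in electronic energy is kept as the estimate in the zero-point-corrected energy, with 0.8 kcal/mol either way covering eight cases out of ten; of the 41 ranked pairs the ranking survives in 38; for a single reaction energy the median shift is 4.2 kcal/mol: at least twice a difference's 0.2 kcal/mol; the accuracy of the harmonic treatment is not what these counts test. For this pair the rule is off by 1.0 kcal/mol, a miss outside the 0.8 kcal/mol that covers eight pairs in ten; the ranking is the same both times: the hydrogen member lies lower in electronic energy and in the zero-point-corrected energy.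

How often such an estimate holds was counted on some computed cases of the class; for further cases it may hold less often.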